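Take the reaction as drawn and read off what sits on the reacting atoms: `COC(=O)[N-:3]/[N+:7](C)=[N:1]/C.FC[C:6]#[CH:4]>>COC(=O)[N:3]1[N:7](C)[N:1](C)[C:6](CF)=[CH:4]1`. As drawn, from left to right, this step is a 1,3-dipolar cycloaddition of an azimine to an alkyne. What do you see on the three-nitrogen chain of `C/[N:1]=[N+:7](\C)[N-:3]C(=O)OC`? N3 carries the negative charge and a methoxycarbonyl group, N7 in the middle carries the positive charge and a methyl group, and N1, joined to N7 by a double bond, carries a methyl group of its own. And on `[CH:4]#[C:6]CF`? C4 is the terminal alkyne carbon and bears a hydrogen, and C6 bears a fluoromethyl group. Which bonds are new? You get two: N1-C6 forms and N3-C4 forms. What becomes of the multiple bonds? N1-N7 drops to a single bond, and C6-C4, triple in the alkyne, is a double bond in the product. And the charges? The product `COC(=O)[N:3]1[CH:4]=[C:6](CF)[N:1](C)[N:7]1C` is a neutral five-membered ring with no formal charges, and N3, N7, N1, C6 and C4 stand around it in that order. The barriers told here are electronic energies, all at B3LYP-D3(BJ)/def2-SVP; the structures are the gas-phase ones throughout, and a solvent model is laid on them in single-point calculations; each barrier stands above the separated molecules. This step's barrier is 4.4 kcal/mol in the gas phase and 8.7 kcal/mol in a conductor-like polarizable continuum model of acetonitrile: the change of medium shifts the barrier by +4.3 kcal/mol. Among the steps counted for the class, 406 in all, the median of the shifts is +3.6 kcal/mol, and +1.4 kcal/mol to +5.9 kcal/mol is the span of eight in ten; this step is one of the counted; it lies within that span. For a further step that belongs to this class, the estimate of the barrier in the conductor-like model of acetonitrile is the value in the gas phase plus 3.6 kcal/mol, in most cases within 2.3 kcal/mol, the farthest that the span runs from its median; the margin takes up the spread of the shift: how near a continuum model comes to a real solvent is another matter; the margin of this class is larger than half of its median shift (2.3 kcal/mol against 3.6 kcal/mol): in eight of ten counted steps the barrier shifts the same way, by +1.4 kcal/mol at one end and +5.9 kcal/mol at the other. Carried out on this step, the rule gives 4.4 kcal/mol plus 3.6 kcal/mol, that is 8.0 kcal/mol; the calculation in the conductor-like model of acetonitrile gives 8.7 kcal/mol, and that leaves 0.7 kcal/mol, inside the margin; with nothing added the gap would be 4.3 kcal/mol.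

How often such an estimate holds was counted on some computed cases of the class; for further cases it may hold less often.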